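The question is how high the barrier of `Br[c:9]1nc[cH:1][n:4][n:7]1.c1ccc(CC[C:2]#[CH:5])cc1>>Br[c:9]1nc[cH:1][c:2](CCc2ccccc2)[cH:5]1.[N:4]#[N:7]` comes out at each level applied to one set of structures, and what shift separates each level from the level of the optimisation.

In `Br[c:9]1nc[cH:1][n:4][n:7]1` the ring has six atoms. C9 carries the bromine and stands between N7 and a further ring nitrogen; C1 carries a hydrogen and stands next to N4, and N4 is bonded to N7. In `[CH:5]#[C:2]CCc1ccccc1` the triple bond joins C2 and C5: C5 carries a hydrogen, and C2 carries a two-carbon chain ending in a phenyl ring. As drawn, C9-C5 and C1-C2 form, while C9-N7 and N4-C1 break. In `Br[c:9]1[cH:5][c:2](CCc2ccccc2)[cH:1]cn1` the bromine remains on C9 and the chain remains on C2, and `N#N` is the other product.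

As drawn, from left to right, this step is a Diels-Alder reaction of a triazine or pyridazine with an alkyne in which dinitrogen leaves in the same kinetic step. From the saddle point the path followed at this level leads down to the aromatic ring and dinitrogen and passes the bicyclic adduct's geometry without stopping at a minimum.

The saddle point and the minima on both sides were optimised at B3LYP-D3(BJ)/def2-SVP, and every other level is a single point on those structures. Three questions stand open. How high is the barrier at the level of the optimisation? What do the single points give for the barrier and for the reaction energy? By how much does each of them shift the barrier?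

What follows is electronic energy at B3LYP-D3(BJ)/def2-SVP in the gas phase, with each barrier counted from the separated molecules, wherever nothing else is named. For the climb from the two reactants, the calculation arrives at a barrier that comes to 17.5 kcal/mol above the separated molecules, in electronic energy at B3LYP-D3(BJ)/def2-SVP in the gas phase. The whole step from reactants to products carries a reaction energy that comes to -104.1 kcal/mol between the separate, relaxed molecules of the two sides, in electronic energy at B3LYP-D3(BJ)/def2-SVP in the gas phase.

Now the single points. One of them keeps the basis set of the optimisation and exchanges only the density functional. That single point yields a barrier that comes to 14.4 kcal/mol above the separated molecules, in electronic energy at PBE0-D3(BJ)/def2-SVP//B3LYP-D3(BJ)/def2-SVP in the gas phase. For the whole step it yields a reaction energy that comes to -105.5 kcal/mol between the separate, relaxed molecules of the two sides, in electronic energy at PBE0-D3(BJ)/def2-SVP//B3LYP-D3(BJ)/def2-SVP in the gas phase. Going from B3LYP-D3(BJ)/def2-SVP to PBE0-D3(BJ)/def2-SVP//B3LYP-D3(BJ)/def2-SVP, in electronic energy in the gas phase, lowers the barrier, counted from the separated molecules, by 3.1 kcal/mol.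

The remaining two levels exchange the density functional and the basis set alike. The next of them gives a barrier that comes to 17.6 kcal/mol above the separated molecules, in electronic energy at M06-2X/6-31G(d)//B3LYP-D3(BJ)/def2-SVP in the gas phase. Its value for the whole step is a reaction energy that comes to -105.7 kcal/mol between the separate, relaxed molecules of the two sides, in electronic energy at M06-2X/6-31G(d)//B3LYP-D3(BJ)/def2-SVP in the gas phase. Going from B3LYP-D3(BJ)/def2-SVP to M06-2X/6-31G(d)//B3LYP-D3(BJ)/def2-SVP, in electronic energy in the gas phase, moves the barrier, counted from the separated molecules, by 0.1 kcal/mol: the two values count as about the same.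

The final single point supplies a barrier that comes to 21.0 kcal/mol above the separated molecules, in electronic energy at ωB97M-V/def2-TZVP//B3LYP-D3(BJ)/def2-SVP in the gas phase. For the whole step it supplies a reaction energy that comes to -105.6 kcal/mol between the separate, relaxed molecules of the two sides, in electronic energy at ωB97M-V/def2-TZVP//B3LYP-D3(BJ)/def2-SVP in the gas phase. Going from B3LYP-D3(BJ)/def2-SVP to ωB97M-V/def2-TZVP//B3LYP-D3(BJ)/def2-SVP, in electronic energy in the gas phase, raises the barrier, counted from the separated molecules, by 3.5 kcal/mol.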